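Student: How high is the barrier of this cycloaddition, and how does the number depend on the level at which it is evaluated?

Let us start from the structures as drawn. The diene `Cl[c:4]1o[cH:3][cH:1][cH:5]1` is a five-membered ring with one oxygen atom. C4 carries the chlorine and is bonded to the ring oxygen; C3 is the other carbon next to that oxygen and bears a hydrogen. C5 and C1 are the two remaining ring carbons. The partner `CO/[CH:7]=[CH:9]/C=O` has a double bond between C7 and C9. C7 carries the methoxy group, C9 the aldehyde group.

In the product `CO[C@H:7]1[C@@:4]2(Cl)O[C@H:3]([CH:1]=[CH:5]2)[C@@H:9]1C=O` two bonds are new: C4-C7 forms and C3-C9 forms. So the carbon with chlorine is joined to the carbon with the methoxy group, and C3 to the carbon with the aldehyde group. C4-C5 drops to a single bond, C1-C3 drops to a single bond, and C7-C9 drops to a single bond. C5-C1 rises to a double bond. The ring oxygen stays bonded to C4 and C3 and becomes a bridge in the bicyclic product.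

At the saddle point the reacting atoms form a ring of six atoms, and its shape is endo, with the aldehyde's carbonyl group s-cis to the reacting C7-C9 double bond. The saddle point and the minima on both sides were optimised at B3LYP-D3(BJ)/def2-SVP; the other levels are single points on those geometries.

Two questions are open. How high is the barrier at each level? And what does each level give for the reaction energy?

A convention comes before any energy: energies are given in electronic energy at B3LYP-D3(BJ)/def2-SVP in the gas phase, unless something else is named, and a barrier is counted from the separated molecules.

For the barrier, with the saddle point and the minima on both sides kept as optimised at B3LYP-D3(BJ)/def2-SVP, the barrier in electronic energy above the separated molecules in the gas phase comes to 22.9 kcal/mol at B3LYP-D3(BJ)/def2-SVP, 27.9 kcal/mol at M06-2X/def2-TZVP and 25.3 kcal/mol at ωB97X-D/def2-SVP.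

Now the reaction energies. The geometry's own level yields a reaction energy in electronic energy between the separate, relaxed molecules of the two sides at B3LYP-D3(BJ)/def2-SVP in the gas phase that comes to -0.3 kcal/mol. Next stands a reaction energy in electronic energy between the separate, relaxed molecules of the two sides at M06-2X/def2-TZVP//B3LYP-D3(BJ)/def2-SVP in the gas phase that comes to -1.4 kcal/mol. The third level has a reaction energy in electronic energy between the separate, relaxed molecules of the two sides at ωB97X-D/def2-SVP//B3LYP-D3(BJ)/def2-SVP in the gas phase that comes to -5.7 kcal/mol.

Finally the shifts of the barrier against the geometry's own level, in the same order. Going from B3LYP-D3(BJ)/def2-SVP to M06-2X/def2-TZVP//B3LYP-D3(BJ)/def2-SVP, in electronic energy in the gas phase, raises the barrier, counted from the separated molecules, by 4.9 kcal/mol. Going from B3LYP-D3(BJ)/def2-SVP to ωB97X-D/def2-SVP//B3LYP-D3(BJ)/def2-SVP, in electronic energy in the gas phase, raises the barrier, counted from the separated molecules, by 2.4 kcal/mol.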